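Question: with the structures of this step kept as optimised, what barrier and what reaction energy does each level of theory give?

In the azide `COC(=O)[N:8]=[N+:1]=[N-:2]`, N8 carries a carbonyl group that bears a methoxy group, N1 is the middle atom of the chain with the formal positive charge, and N2 is the end atom with the formal negative charge. In the alkene `COC(=O)C[C:9](C)=[CH2:4]`, C9 carries a methyl group and a methylene group linked to an ester group, while C4 is a methylene end with no substituent. The product is `COC(=O)C[C@:9]1(C)[N:8](C(=O)OC)[N:1]=[N:2][CH2:4]1`, whose ring of five atoms runs N8, N1, N2, C4, C9. So N8-C9 forms and N2-C4 forms, while N8-N1 drops to a single bond and C9-C4 drops to a single bond.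

As drawn, from left to right, this step is a 1,3-dipolar cycloaddition of an azide to an alkene.

At the saddle point the reacting atoms form a ring of five atoms. The saddle point and the minima on both sides were optimised at B3LYP-D3(BJ)/def2-SVP in the gas phase, and every other level here is a single point on those structures. Which way does the barrier shift at each other level, and by how much? How high does it then stand? Unless the sentence names something else, read every energy as electronic energy at B3LYP-D3(BJ)/def2-SVP in the gas phase and every barrier as measured from the separated molecules.

The first change is the basis set alone: going from B3LYP-D3(BJ)/def2-SVP to B3LYP-D3(BJ)/6-31G(d)//B3LYP-D3(BJ)/def2-SVP, in electronic energy in the gas phase, lowers the barrier, counted from the separated molecules, by 1.1 kcal/mol. Keeping the basis set and changing the functional, going from B3LYP-D3(BJ)/def2-SVP to PBE0-D3(BJ)/def2-SVP//B3LYP-D3(BJ)/def2-SVP, in electronic energy in the gas phase, moves the barrier, counted from the separated molecules, by 0.9 kcal/mol: the two values count as about the same. Two further levels differ in both functional and basis set. For the first of them, going from B3LYP-D3(BJ)/def2-SVP to M06-2X/def2-TZVP//B3LYP-D3(BJ)/def2-SVP, in electronic energy in the gas phase, raises the barrier, counted from the separated molecules, by 11.5 kcal/mol. For the second, going from B3LYP-D3(BJ)/def2-SVP to ωB97X-D/6-311+G(d,p)//B3LYP-D3(BJ)/def2-SVP, in electronic energy in the gas phase, raises the barrier, counted from the separated molecules, by 7.8 kcal/mol.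

Now the barriers themselves, in the same order. The calculation gives a 10.2 kcal/mol barrier at B3LYP-D3(BJ)/def2-SVP in the gas phase, in electronic energy, above the separated molecules. Next comes a 9.1 kcal/mol barrier at B3LYP-D3(BJ)/6-31G(d)//B3LYP-D3(BJ)/def2-SVP in the gas phase, in electronic energy, above the separated molecules. Then stands an 11.1 kcal/mol barrier at PBE0-D3(BJ)/def2-SVP//B3LYP-D3(BJ)/def2-SVP in the gas phase, in electronic energy, above the separated molecules. After that comes a 21.7 kcal/mol barrier at M06-2X/def2-TZVP//B3LYP-D3(BJ)/def2-SVP in the gas phase, in electronic energy, above the separated molecules. The series closes with an 18.0 kcal/mol barrier at ωB97X-D/6-311+G(d,p)//B3LYP-D3(BJ)/def2-SVP in the gas phase, in electronic energy, above the separated molecules.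

What energy separates the two sides of the step? Here the starting entry is a reaction energy of -32.8 kcal/mol at B3LYP-D3(BJ)/def2-SVP in the gas phase, in electronic energy, between the separate, relaxed molecules of the two sides. Next comes a reaction energy of -34.3 kcal/mol at B3LYP-D3(BJ)/6-31G(d)//B3LYP-D3(BJ)/def2-SVP in the gas phase, in electronic energy, between the separate, relaxed molecules of the two sides. Then stands a reaction energy of -39.8 kcal/mol at PBE0-D3(BJ)/def2-SVP//B3LYP-D3(BJ)/def2-SVP in the gas phase, in electronic energy, between the separate, relaxed molecules of the two sides. After that comes a reaction energy of -30.5 kcal/mol at M06-2X/def2-TZVP//B3LYP-D3(BJ)/def2-SVP in the gas phase, in electronic energy, between the separate, relaxed molecules of the two sides. The series closes with a reaction energy of -34.3 kcal/mol at ωB97X-D/6-311+G(d,p)//B3LYP-D3(BJ)/def2-SVP in the gas phase, in electronic energy, between the separate, relaxed molecules of the two sides.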